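`[H]/N=[CH:8]/[CH3:4].CN(N)[N:9]=[CH2:3]`

Six atoms make up the ring in which the bonds change at the saddle point: C4, H4, C3, N9, H8 and C8. Two molecules meet there. One is `[H]/N=C/C`, labelled `[H]/N=[CH:8]/[CH3:4]`, and it carries both hydrogens that are handed over: H4 on the methyl carbon C4 and H8 on the neighbouring imine carbon C8. The other is `C=NN(C)N`, labelled `CN(N)[N:9]=[CH2:3]`, whose double bond between C3 and N9 takes them up.

Reading the drawn structures forward, the changes are plain. C4-H4 breaks and C8-H8 breaks. C3-H4 forms and N9-H8 forms. C4-C8 rises to a double bond. C3-N9 drops to a single bond. What is left of the hydrogen giver is `[CH2:4]=[C:8]=N`, where C8 holds a double bond on either side. The hydrogen taker ends as `[CH3:3][NH:9]N(C)N`, with a new methyl group at C3.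

Two carbon-hydrogen bonds have to be given up in the same step. How high is the price for that? And how does the number depend on the level at which it is evaluated? The saddle point and the minima on both sides were optimised at one level only, and every other level is an energy evaluation on those structures. To fix the convention: the level is B3LYP-D3(BJ)/def2-SVP in the gas phase and the energies are given in electronic energy, unless something else is named; a barrier is counted from the separated molecules.

The shifts come ahead of the barriers themselves. What does the dispersion term do within the geometry's own level? The answer is that at B3LYP-D3(BJ)/def2-SVP, in electronic energy, the D3(BJ) dispersion term lowers the barrier, counted from the separated molecules, by 6.4 kcal/mol. Next comes a change of level on the same structures: in electronic energy in the gas phase, the change from B3LYP-D3(BJ)/def2-SVP to M06-2X/def2-TZVP//B3LYP-D3(BJ)/def2-SVP raises the barrier, counted from the separated molecules, by 8.5 kcal/mol. For the remaining level, in electronic energy in the gas phase, the change from B3LYP-D3(BJ)/def2-SVP to ωB97M-V/def2-TZVP//B3LYP-D3(BJ)/def2-SVP raises the barrier, counted from the separated molecules, by 9.9 kcal/mol.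

What do the barriers themselves come out as, level by level? In the calculation, keeping the structures of the saddle point and of the minima on both sides as B3LYP-D3(BJ)/def2-SVP gave them, the barrier in electronic energy above the separated molecules in the gas phase is 56.5 kcal/mol at B3LYP-D3(BJ)/def2-SVP, 62.9 kcal/mol at B3LYP/def2-SVP, 65.0 kcal/mol at M06-2X/def2-TZVP and 66.4 kcal/mol at ωB97M-V/def2-TZVP.

The other question is what the products cost against the starting pair. At the geometry's own level the calculation finds a 16.3 kcal/mol reaction energy in electronic energy between the separate, relaxed molecules of the two sides at B3LYP-D3(BJ)/def2-SVP in the gas phase. With the dispersion term left out, the result is a 16.3 kcal/mol reaction energy in electronic energy between the separate, relaxed molecules of the two sides at B3LYP/def2-SVP//B3LYP-D3(BJ)/def2-SVP in the gas phase. The next level yields a 12.9 kcal/mol reaction energy in electronic energy between the separate, relaxed molecules of the two sides at M06-2X/def2-TZVP//B3LYP-D3(BJ)/def2-SVP in the gas phase. The remaining one has a 13.9 kcal/mol reaction energy in electronic energy between the separate, relaxed molecules of the two sides at ωB97M-V/def2-TZVP//B3LYP-D3(BJ)/def2-SVP in the gas phase.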